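`Br[C:6]([CH:3]=[CH2:2])=[CH2:8].COC(=O)[C:9](Br)=[CH2:1]>>COC(=O)[C@@:9]1(Br)[CH2:2][CH:3]=[C:6](Br)[CH2:8][CH2:1]1`

`Br[C:6]([CH:3]=[CH2:2])=[CH2:8].COC(=O)[C:9](F)=[CH2:1]>>COC(=O)[C@@:9]1(F)[CH2:2][CH:3]=[C:6](Br)[CH2:8][CH2:1]1`

The two reactions shown share their class: either one, taken from left to right as drawn, is a Diels-Alder reaction.

One atom changes between the two drawings: the bromine on C9 in the bromo member is a fluorine on C9 in the fluoro member. On the left-hand side of each stand two separate molecules. One is the same in both members: an open chain of four carbons, C8, C6, C3 and C2, with the double bonds C6-C8 and C2-C3 and a bromine on C6. The other is built on the double bond C9-C1, with C1 a methylene end and C9 carrying a methoxycarbonyl group and the varied halogen. On the right-hand side of each stands one molecule, with a six-membered carbon ring running C9, C2, C3, C6, C8, C1. The changes in bonding are the same for the two members. C2-C9 and C8-C1 are new bonds. C2-C3, C6-C8 and C9-C1 each drop to a single bond, and C3-C6 rises to a double bond. The changed group sits directly on an atom whose bonds change. On the left-hand side it is on C9, an alkene carbon. On the right-hand side it is on C9 again, now a ring carbon with C2 and C1 as ring neighbours.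

Reactants and products keep the structures optimised at B3LYP-D3(BJ)/def2-SVP, at whichever level their energy is computed; only the level changes; the reaction energies stay electronic and in the gas phase; for both members the reaction energy is taken between the separate, relaxed molecules of the two sides, right-hand side less left-hand side; reaction energies are ranked with their signs, the more negative being the lower, and not ranked at 1.0 kcal/mol or less apart.

At B3LYP-D3(BJ)/def2-SVP, -50.9 kcal/mol is computed as the reaction energy of the bromo member, -49.1 kcal/mol as that of the fluoro member: the bromo member is lower in reaction energy by 1.8 kcal/mol.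

The reaction energies at B3LYP-D3(BJ)/def2-TZVP are -43.2 kcal/mol (the bromo member) and -41.9 kcal/mol (the fluoro member); the bromo member's reaction energy is the lower of the two, by 1.3 kcal/mol.

The difference, the fluoro member's reaction energy less the bromo member's, is what a formal exchange would cost or give: the fluoro member's reaction forwards together with the bromo member's backwards.

The step from B3LYP-D3(BJ)/def2-SVP to B3LYP-D3(BJ)/def2-TZVP changes the reaction energy of the bromo member by +7.7 kcal/mol and that of the fluoro member by +7.2 kcal/mol; the difference between the two changes by 0.5 kcal/mol, from +1.8 kcal/mol to +1.3 kcal/mol.

For this class the count runs over 3,580 pairs, which draw on 3,825 reactions: a reaction energy shifts by 7.7 kcal/mol in the median, a difference by 0.4 kcal/mol (sizes only); eight in ten differences change by 0.9 kcal/mol at most; ranking is possible at B3LYP-D3(BJ)/def2-SVP for 2,304 pairs: at B3LYP-D3(BJ)/def2-TZVP the ranking comes out the same in 2,049, opposite in 27, too close to call in 228; this pair was itself counted.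

Given a further pair from this class, estimate the difference at B3LYP-D3(BJ)/def2-TZVP by the one at B3LYP-D3(BJ)/def2-SVP; eight times out of ten the two lie within 0.9 kcal/mol; in 2,049 of the 2,304 ranked pairs the lower member stays the same; for a single reaction energy the median shift is 7.7 kcal/mol, two times the difference's 0.4 kcal/mol or more; the 0.9 kcal/mol reflects how the differences scatter, not how accurate either level is.

This pair's own difference changes by 0.5 kcal/mol between the two settings, within the rule's 0.9 kcal/mol; the bromo member stays the lower member, at B3LYP-D3(BJ)/def2-SVP and at B3LYP-D3(BJ)/def2-TZVP.

How often such an estimate holds was counted on some computed cases of the class; for further cases it may hold less often.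

With the geometries unchanged, a better level, ωB97M-V/def2-TZVP, gives reaction energies of -51.1 kcal/mol for the bromo member and -50.6 kcal/mol for the fluoro member.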